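Here is the drawn structure: `C=CCc1ccc(O)c(-c2c[c:5]([C@H:8]3[O:1][C@H:10]([c:11]4ccc(O)c(-c5cc(CC=C)ccc5O)[cH:9]4)[C@@H:2]([CH3:7])[O:6][C@@H:3]3[CH3:4])ccc2O)c1`. Both energies and geometries were obtained with a neural network potential, OrbMol v2. Start at the far end of the drawing, at the allyl chain. It sits on a phenol ring, para to the hydroxyl, and that ring is joined, ortho to its hydroxyl, to a second phenol ring. The second ring has its own hydroxyl para to C5, and C5 is bonded to C8. With C8 we reach the saturated ring C10-C2-O6-C3-C8-O1, where O1 and O6 face each other across the ring. The step is a 1,4-dioxane ring moving out of its chair. Now go round it from C8. C3 carries methyl C4 and C2 carries methyl C7. C10 carries a third phenol ring through C11, with C9 as a ring neighbour of C11, and that ring repeats the whole arm out to a second allyl end. The drawing leaves several things open. How do the substituents stand on the chair? Does that arrangement make it the better chair? What shape does the ring reach? Does anything turn along with the ring? What does the step cost? The potential aims to copy ωB97M-V with def2-TZVPD. C11 on C10 is axial, C7 on C2 is axial, C4 on C3 is equatorial and C5 on C8 is equatorial in the starting chair. Note for later: a chair with an axial group need not be the lower of the ring's two chairs. From the chair the ring moves to a twist-boat. At the saddle point the ring's puckering amplitude comes to 0.56 Å; it is 0.55 Å in the chair and 0.76 Å in the twist-boat. A turn about C11-C10 comes with the motion. The scale is gas-phase electronic energy, from the first minimum. The path climbs over a barrier of 7.5 kcal/mol. The path started from one initial conformer. The end lies 2.9 kcal/mol above the start. The profile also gives 4.6 kcal/mol for the reverse step. This is the first leg of a ring inversion; the way on to the other chair was not computed.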